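How high is the barrier of this step, and which of its several numbers should I quote?

Good question; start from the drawing: `FC(F)(F)C(F)(F)[C@H]1C[C@@H:2]2[N:8]=[N:4][C@@:1]1(c1ccccc1Cl)[N:5]=[N:9]2>>FC(F)(F)C(F)(F)[C@H]1C[CH:2]=[N:8][N:4]=[C:1]1c1ccccc1Cl.[N:9]#[N:5]`. C1 carries the chlorophenyl group and C2 carries one hydrogen. The ring carbon next to C1 bears the pentafluoroethyl group, and a methylene links that carbon to C2. Two nitrogen bridges span C1 and C2: N4 and N8 form one, N5 and N9 the other.

The step drawn here, read from left to right, is a retro-Diels-Alder loss of dinitrogen from the bridged adduct of an azine and an alkene or allene.

As drawn, C1-N5 and N9-C2 break, and N5 and N9 leave as dinitrogen. C1-N4 and C2-N8 rise to double bonds, while N8-N4 drops to a single bond.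

The forecaster reasoned that two bridgehead sigma bonds and one azo double bond would be traded for a dinitrogen triple bond and a conjugated system. The forecaster judged that this trade would drive the reaction. The forecaster reasoned that a concerted path would avoid diradicals, and that the stable leaving group would ease the passage.

Before any energy, fix what an energy means here: unless the sentence names something else, read every energy as electronic energy at ωB97M-V/def2-TZVP on geometries from B3LYP-D3(BJ)/def2-SVP in the gas phase and every barrier as measured from the reactant at its lowest located minimum.

Begin with the bare electronic energy, where the calculation gives a barrier of 13.1 kcal/mol at ωB97M-V/def2-TZVP//B3LYP-D3(BJ)/def2-SVP in the gas phase, in electronic energy, above the reactant at its lowest located minimum. On the climb itself, the blind forecast of 30.0 kcal/mol for the barrier in electronic energy above the reactant at its lowest located minimum at ωB97M-V/def2-TZVP//B3LYP-D3(BJ)/def2-SVP in the gas phase was 16.9 kcal/mol too high.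

Now walk from one kind of energy to the next. Zero-point energy enters with a barrier of 11.3 kcal/mol at ωB97M-V/def2-TZVP//B3LYP-D3(BJ)/def2-SVP in the gas phase, in electronic energy with zero-point energy, above the reactant at its lowest located minimum. Enthalpy comes next, at a barrier of 11.5 kcal/mol at ωB97M-V/def2-TZVP//B3LYP-D3(BJ)/def2-SVP in the gas phase, in enthalpy, above the reactant at its lowest located minimum. Free energy then brings a barrier of 10.7 kcal/mol at ωB97M-V/def2-TZVP//B3LYP-D3(BJ)/def2-SVP in the gas phase, in free energy (harmonic, 1 atm), above the reactant at its lowest located minimum.

The treatment of low modes after Grimme gives each vibration an entropy between that of a harmonic oscillator and that of a free rotor, closer to the rotor the softer the vibration, while zero-point energy and enthalpy stay harmonic. With that treatment the saddle point stands at a barrier of 10.9 kcal/mol at ωB97M-V/def2-TZVP//B3LYP-D3(BJ)/def2-SVP in the gas phase, in free energy (low modes after Grimme, 1 atm), above the reactant at its lowest located minimum.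

The standard state is the last thing you can change here. The other standard state gives a barrier of 10.7 kcal/mol at ωB97M-V/def2-TZVP//B3LYP-D3(BJ)/def2-SVP in the gas phase, in free energy (harmonic, 1 M), above the reactant at its lowest located minimum, and beside it a barrier of 10.9 kcal/mol at ωB97M-V/def2-TZVP//B3LYP-D3(BJ)/def2-SVP in the gas phase, in free energy (low modes after Grimme, 1 M), above the reactant at its lowest located minimum.

All of these describe one saddle point. Whichever you quote, name its kind of energy with it.

Last comes where the step leads. The step has a reaction energy of -39.9 kcal/mol at ωB97M-V/def2-TZVP//B3LYP-D3(BJ)/def2-SVP in the gas phase, in electronic energy, between the minima at the two ends of the path. The step also shows a reaction energy of -36.5 kcal/mol at B3LYP-D3(BJ)/def2-SVP in the gas phase, in electronic energy, between the minima at the two ends of the path. The step finally shows a reaction energy of -39.7 kcal/mol at ωB97M-V/def2-TZVP//B3LYP-D3(BJ)/def2-SVP in the gas phase, in electronic energy, between the separate, relaxed molecules of the two sides. The blind forecast of -45.0 kcal/mol for the reaction energy in electronic energy between the separate, relaxed molecules of the two sides at ωB97M-V/def2-TZVP//B3LYP-D3(BJ)/def2-SVP in the gas phase was 5.3 kcal/mol too low.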